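Note to self, reading the drawing: `CC(C)[C:1]1=[C:3](Cl)[C:5](=[O:8])[C:7](=[O:9])[O:6]1>>CC(C)[C:1]([C:3](Cl)=[C:5]=[O:8])=[O:6].[C-:7]#[O+:9]`. An isopropyl group sits on C1 and a chlorine on C3, while C5 and C7 carry the carbonyl oxygens O8 and O9. As drawn, from left to right, this step is a loss of carbon monoxide from a furan-2,3-dione to an alpha-oxoketene.

The reactant is a five-membered ring made of C1, C3, C5, C7 and O6, with a double bond between C1 and C3. C7 is the ring carbon bonded to both O6 and C5. Two bonds break, O6-C7 and C7-C5, and no bond forms between atoms that were apart in the reactant. C7 leaves the ring with O9 as carbon monoxide, one of the two products, drawn with a triple bond, a negative charge on C7 and a positive charge on O9. The other product is an open chain. O6-C1 rises to a double bond, giving a ketone carbonyl at C1. C3-C1 drops to a single bond. C5-C3 rises to a double bond, and C5 becomes the central carbon of the ketene unit, double-bonded to both C3 and O8.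

The geometries come from B3LYP-D3(BJ)/def2-SVP and stay the same at both levels; a reaction energy is the difference between the separate, relaxed molecules of the two sides; the energies are electronic, in the gas phase. This step's reaction energy reads 25.3 kcal/mol at B3LYP-D3(BJ)/def2-SVP and 19.0 kcal/mol at ωB97M-V/def2-TZVP, a shift of -6.3 kcal/mol. Within the class, over 350 counted steps, shifts run from -8.7 kcal/mol to -6.3 kcal/mol in eight cases of ten, with a median of -8.0 kcal/mol; this step, one of those counted, lies at the upper end of that span. For a further step of this class, the estimate of the reaction energy at ωB97M-V/def2-TZVP is the value at B3LYP-D3(BJ)/def2-SVP less 8.0 kcal/mol, give or take 1.7 kcal/mol, as far as that span reaches from the median; the margin tells how well the one level can stand in for the other in this class, not how accurate either is. This step by the rule: 25.3 kcal/mol less 8.0 kcal/mol comes to 17.3 kcal/mol; the calculation at ωB97M-V/def2-TZVP has 19.0 kcal/mol, 1.7 kcal/mol away, inside the margin.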